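The methyl member: `Fc1ccc([C:3]#[N+:9][O-:6])cc1.C[C:7]#[CH:4]>>C[c:7]1[c:3](-c2ccc(F)cc2)[n:9][o:6][cH:4]1`

The chloro member: `Fc1ccc([C:3]#[N+:9][O-:6])cc1.Cl[C:7]#[CH:4]>>Fc1ccc(-[c:3]2[n:9][o:6][cH:4][c:7]2Cl)cc1`

Taken from left to right as drawn, each of the two reactions is a 1,3-dipolar cycloaddition of a nitrile oxide to an alkyne.

Same in both: the left-hand side holds one nitrile oxide, with a fluorophenyl ring on C3, a triple bond C3-N9, and O6 on N9; N9 bears the formal plus charge and O6 the formal minus charge. Its partner in both is a terminal alkyne with the triple bond C7-C4 and a hydrogen on C4. The right-hand side holds one molecule, a five-membered ring of C3, N9, O6, C4 and C7. Two new bonds form, C3-C7 and O6-C4, and they join the two molecules of the left-hand side at both ends. As drawn, no atom pair comes apart: C3-N9 and C7-C4, triple on the left-hand side, stand as ring bonds on the right-hand side. The one group that changes is the group on C7: a methyl group in the methyl member, a chlorine atom in the chloro member. On the left-hand side it sits on an alkyne carbon, directly on C7, an atom whose bonds change. On the right-hand side it still sits on C7, now a ring carbon between C3 and C4, directly on the new bond C3-C7.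

Either member's reaction energy is a difference between the separate, relaxed molecules of the two sides: right-hand side less left-hand side; neither the kind of energy nor the level changes: each number is an electronic reaction energy at B3LYP-D3(BJ)/def2-SVP; two reaction energies within 1.0 kcal/mol of each other are too close to call; otherwise the more negative one is named as the lower; reactants and products keep their gas-phase structures, and the solvent model is applied to these in a single-point calculation. In the gas phase, -78.0 kcal/mol is computed as the reaction energy of the methyl member, -83.2 kcal/mol as that of the chloro member: a difference of 5.2 kcal/mol, and the chloro member lies lower. The reaction energies in a conductor-like polarizable continuum model of toluene are -77.0 kcal/mol (the methyl member) and -82.2 kcal/mol (the chloro member): a difference of 5.2 kcal/mol, and the chloro member lies lower. Run the chloro member's reaction forwards and the methyl member's backwards, on paper: the energy of that exchange is the chloro member's reaction energy less the methyl member's. From the gas phase to the conductor-like model of toluene, +1.0 kcal/mol is the shift of the methyl member's reaction energy and +1.0 kcal/mol that of the chloro member's; the difference is -5.2 kcal/mol both times: unchanged to the tenth. For this class the count runs over 245 pairs, which draw on 172 reactions: the median shift of a reaction energy is 1.2 kcal/mol in size, the median change of a difference 0.2 kcal/mol; eight in ten differences change by 0.4 kcal/mol or less; a lower member can be named in the gas phase in 156 pairs: in the conductor-like model of toluene the same member is lower in 147, the other in none, and the call is too close in 9; this pair was itself counted for the class. In the case of one more pair from this class, take the difference in the conductor-like model of toluene to be its value in the gas phase: within 0.4 kcal/mol of that value eight times out of ten; in 147 of the 156 ranked pairs the lower member stays the same; for a single reaction energy the median shift is 1.2 kcal/mol: at least twice a difference's 0.2 kcal/mol; whether the continuum model is right in itself, these counts do not say. The rule holds exactly here: the difference is the same to the tenth at both settings; in the gas phase as in the conductor-like model of toluene, the lower reaction energy belongs to the chloro member.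

How often such an estimate holds was counted on some computed cases of the class; for further cases it may hold less often.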